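Here is the drawing, and I go straight to what sits on the reacting carbons: `CO[C:9](CCC/[CH:8]=[CH:6]/[CH:4]=[CH2:2])=[CH2:7]>>CO[C@@:9]12CCC[C@@H:8]1[CH:6]=[CH:4][CH2:2][CH2:7]2`. C9 carries a methoxy group and is doubly bonded to C7, a bare methylene end. That end of the chain is an enol ether, and the methoxy oxygen is the one heteroatom in the molecule. C9 also carries the tether, three methylene groups in a row, and the tether runs to C8. C8 bears one hydrogen and is doubly bonded to C6. C6 is singly bonded to C4, and C4 is doubly bonded to C2, so these four carbons make up a conjugated diene. C6 and C4 each bear one hydrogen and nothing else, and C2 is a second bare methylene end. The reactant `C=C/C=C/CCCC(=C)OC` is one open chain, with the diene at one end and the enol ether at the other.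

The step drawn here, read from left to right, is an intramolecular Diels-Alder reaction.

Now for the bookkeeping. Two bonds form. C2-C7 joins the two methylene ends, and C8-C9 joins the two carbons that hold the ends of the tether. No bond breaks as drawn. The three double bonds of the reactant all go: C2-C4 drops to a single bond, C6-C8 drops to a single bond, and C7-C9 drops to a single bond. C4-C6 rises to a double bond, the one double bond of the product.

The product `CO[C@:9]12[CH2:7][CH2:2][CH:4]=[CH:6][C@H:8]1CCC2` is bicyclic. Its two rings are a six-membered one, holding the double bond, and a five-membered one, and they share one bond. That shared bond is C8-C9, and the three methylene groups of the tether lie wholly in the ring that has no double bond. C9 now carries the methoxy group at one ring junction, with C7 and a tether carbon as neighbours. C8 keeps its hydrogen at the other junction. C4 and C6 are the alkene carbons, each with its hydrogen, and C2 and C7 are now neighbouring methylene groups in the ring.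

So one open chain becomes two rings in a single step. How far have the two new bonds come at the saddle point on the way from that chain to the bicycle?

At B3LYP-D3(BJ)/def2-SVP in the gas phase: electronic energies, counted from the minimum at the reactant end of the path; a bond's progress is the share made of its change in Wiberg bond order between the path's two ends. This step's barrier is 23.4 kcal/mol and its reaction energy -28.8 kcal/mol. At the saddle point C2-C7 measures 2.07 Å (bond order 0.49) and C8-C9 measures 2.38 Å (bond order 0.29). At the saddle point the two forming bonds have come 39% of their way on the mean; its class, 166 steps computed alike, has a median of 35%, with eight of ten from 33% to 38%: this step lies at the upper edge of that span. Up to a reaction energy of -36.3 kcal/mol, their median, these steps make up the more downhill half, with saddle points at a median of 34%; the other half at 37%: in this class the bonds have come less far at the saddle points of the more downhill steps; this step is of the less downhill half. Over 87 classes computed alike the classes' saddle points lie at a median of 27% in the most downhill third of the classes, by their median reaction energies (-107.9 kcal/mol to -31.5 kcal/mol), of 39% in the middle third and of 51% in the third at the uphill end (-9.5 kcal/mol to +39.7 kcal/mol); this step's class, at -36.3 kcal/mol, stands in the first third; for related steps textbooks know this direction, the more downhill the earlier the saddle point, as the Hammond postulate.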